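What does this one step cost? I write it down: `C1[C@H:8]([C@@H]([C@@H]([C@H](O1)CO)O)O)n1c(=O)nc(cc1)N.C1(c2c(cccc2)C(=O)[N:1]1[O:9])=O>>n1([C:8]2[C@H](O)[C@H](O)[C@@H](CO)OC2)ccc(nc1=O)N.c1cccc2c1C(=O)[N:1]([OH:9])C2=O`. This is a hydrogen atom transfer to the phthalimide N-oxyl radical. Now I read the bonds. H8-O9 forms. C8-H8 breaks.

Next, the neighbours. The substrate holds a six-membered ring with one ring oxygen. C8 is a member of that ring. C8 also carries a nitrogen of the second ring, the one with the amino group and the carbonyl group. One ring neighbour of C8 is a methylene carbon bonded to the ring oxygen. The other ring neighbour carries a hydroxyl group. In the phthalimide oxyl, O9 is bonded to N1, and N1 stands between two carbonyl groups.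

I have three questions. How far is H8 from C8 and from O9 at the saddle point? What happens to N1-O9, a bond drawn single on both sides? And what is the price?

I take the hydrogen first. The calculated geometry has C8-H8 of length 1.09 Å at the path's reactant end. Beside it I set lengths of 1.21 Å for H8-O9 and 1.33 Å for C8-H8 in the transition state. The last picture of this hydrogen has H8-O9 measuring 0.99 Å at the end of the path.

Now N1-O9. I line up three pictures: N1-O9 measuring 1.25 Å at the start of the path, N1-O9 measuring 1.33 Å at the transition state and N1-O9 measuring 1.36 Å at the path's product end.

That leaves the price. For it, gas-phase free energy (low modes treated after Grimme, 298 K, 1 atm) is meant, measured from the partners' complex. The neural network potential OrbMol v2 provided coordinates and energies. The potential was trained to match ωB97M-V/def2-TZVPD. Electronic energies were corrected by a small network taught on like steps at the potential's target DFT level. The step comes out with a barrier of 23.5 kcal/mol. Where does it finish? I write down an energy change of 7.4 kcal/mol, between the minima at either end, where the products stay together as one complex. The start is one located arrangement of the partners, in one conformer, which need not be the lowest. A hydrogen bond that is not drawn joins the former H8 to a carbonyl oxygen (three bonds from C8) at the end. A hydrogen bond that is not drawn joins a hydroxyl hydrogen that stays on its atom to a carbonyl oxygen (two bonds from N1) at the transition state and at the end. Thermal terms were taken from the uncorrected potential.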